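Before any path is judged, what do they share? All four start from the same two molecules, the diene `C/[CH:2]=[CH:9]/[CH:6]=[CH:4]/OC(C)=O` and the aldehyde `[CH2:8]=[CH:7]C=O`. The diene carries an acetate oxygen on C4 and a methyl group on C2; the aldehyde carries its formyl group on C7, beside the methylene end C8. In every path two new carbon-carbon bonds form and a six-membered ring closes. C9-C6 rises to a double bond, C2-C9 and C6-C4 drop to single bonds, and C7-C8 drops to a single bond. In all four transition states the formyl group lies s-cis to the reacting C7-C8 double bond, and in all four the reacting atoms form a ring of six atoms.

Where, then, is the fork? It lies in two choices. One is which end meets which: on path 3 and path 4, C2-C7 and C4-C8 form; on path 1 and path 2, C2-C8 and C4-C7 form. The other is the name of the transition state: path 3 and path 1 are endo, path 4 and path 2 exo. The products differ accordingly: path 3 gives `CC(=O)O[C@H]1C=C[C@@H](C)[C@@H](C=O)C1`, path 4 gives `CC(=O)O[C@@H]1C=C[C@H](C)[C@@H](C=O)C1`, path 1 gives `CC(=O)O[C@@H]1C=C[C@H](C)C[C@@H]1C=O` and path 2 gives `CC(=O)O[C@H]1C=C[C@@H](C)C[C@@H]1C=O`.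

Three things are open. How far have the new bonds come at each transition state? How high is each barrier? And does either choice, the pairing of ends or the name, separate the paths?

The bonds need a measure before anyone speaks of their progress. By bond order is meant the Wiberg bond order in the IAO basis, by charge the IAO charge, at B3LYP-D3(BJ)/def2-SVP. Take the pairing C2-C7 and C4-C8: the two forming bonds have made 35% of their change in bond order on average at the transition state of path 3, and the two forming bonds have made 35% of their change in bond order on average at the transition state of path 4. Now the pairing C2-C8 and C4-C7: the two forming bonds have made 34% of their change in bond order on average at the transition state of path 1, and the two forming bonds have made 34% of their change in bond order on average at the transition state of path 2. The transition state is early in all four paths.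

Height is the next thing to establish. What follows is electronic energy at ωB97M-V/def2-TZVP on geometries from B3LYP-D3(BJ)/def2-SVP in the gas phase wherever nothing else is named, with each barrier counted from the separated molecules. The calculation lines the four paths up, in rising order of the barrier in electronic energy above the separated molecules at ωB97M-V/def2-TZVP//B3LYP-D3(BJ)/def2-SVP in the gas phase: path 1, 14.9 kcal/mol, and path 3, 15.2 kcal/mol, about the same; path 2, 19.1 kcal/mol, and path 4, 19.4 kcal/mol, about the same.

A sceptic now looks at path 1 and path 3 as a pair: the barrier in electronic energy above the separated molecules at ωB97M-V/def2-TZVP//B3LYP-D3(BJ)/def2-SVP in the gas phase of path 1 and that of path 3 lie 0.3 kcal/mol apart, which counts as about the same. On that gap, path 1 and path 3 lie too close to name a winner. What of path 2 and path 4, each set against path 1? The barrier in electronic energy above the separated molecules at ωB97M-V/def2-TZVP//B3LYP-D3(BJ)/def2-SVP in the gas phase of path 1 lies 4.2 kcal/mol below that of path 2. For path 4, the barrier in electronic energy above the separated molecules at ωB97M-V/def2-TZVP//B3LYP-D3(BJ)/def2-SVP in the gas phase of path 1 lies 4.5 kcal/mol below that of path 4.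

Inside each transition state, do the two new bonds keep pace? At the transition state of path 3, C4-C8 is further along than C2-C7, and the optimised structure has a synchronicity of 0.71 at the transition state of path 3. C4-C8 is further along than C2-C7 at the transition state of path 4, with a synchronicity of 0.68 at the transition state of path 4. At the transition state of path 1, C4-C7 is less advanced than C2-C8, with a synchronicity of 0.63 at the transition state of path 1. At the transition state of path 2, C4-C7 is less advanced than C2-C8, with a synchronicity of 0.68 at the transition state of path 2.

Where does charge sit on the reacting carbons of the aldehyde? Path 3 shows C7 with a charge of -0.20 e at the transition state of path 3 and C8 with a charge of -0.25 e. Path 4 shows C7 with a charge of -0.21 e at the transition state of path 4 and C8 with a charge of -0.24 e. Path 1 shows C7 with a charge of -0.21 e at the transition state of path 1 and C8 with a charge of -0.24 e. Path 2 shows C7 with a charge of -0.22 e at the transition state of path 2 and C8 with a charge of -0.23 e.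

And the reaction energies of the four products? In rising order of the reaction energy in electronic energy between the separate, relaxed molecules of the two sides at ωB97M-V/def2-TZVP//B3LYP-D3(BJ)/def2-SVP in the gas phase: path 2, -44.3 kcal/mol, and path 1, -44.2 kcal/mol, and path 4, -43.8 kcal/mol, and path 3, -43.3 kcal/mol, about the same.

One check remains: how do the barriers look at the geometry's own level? Path 1 has a 7.7 kcal/mol barrier in electronic energy above the separated molecules at B3LYP-D3(BJ)/def2-SVP in the gas phase on path 1. Path 3 has an 8.5 kcal/mol barrier in electronic energy above the separated molecules at B3LYP-D3(BJ)/def2-SVP in the gas phase on path 3. Path 2 has an 11.7 kcal/mol barrier in electronic energy above the separated molecules at B3LYP-D3(BJ)/def2-SVP in the gas phase on path 2. Path 4 has a 12.3 kcal/mol barrier in electronic energy above the separated molecules at B3LYP-D3(BJ)/def2-SVP in the gas phase on path 4.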